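`COc1ccc([C:6]2=[C:8](C(F)(F)F)[CH2:2][S:9](=O)(=O)[CH2:7]2)cc1>>COc1ccc([C:6]([C:8](C(F)(F)F)=[CH2:2])=[CH2:7])cc1.O=[S:9]=O`

`COC(=O)[C:6]1=[C:8](C(F)(F)F)[CH2:2][S:9](=O)(=O)[CH2:7]1>>COC(=O)[C:6]([C:8](C(F)(F)F)=[CH2:2])=[CH2:7].O=[S:9]=O`

Each of the two reactions drawn here, read from left to right, is a cheletropic loss of sulfur dioxide from a 3-sulfolene to a diene.

Same in both: the reactant is a five-membered ring holding one sulfur and four carbons. Going round it: S9, C2, C8, C6, C7, then back to S9. S9 carries two oxygens, C2 and C7 are methylene carbons, and C6 and C8 share the ring's double bond. C8 also carries a trifluoromethyl group, in both reactions.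

Two bonds break, C2-S9 and C7-S9, and S9 leaves with its two oxygens. No new bond forms between atoms that were apart. C2-C8 rises to a double bond, C6-C7 rises to a double bond, and C8-C6 drops to a single bond.

The one thing changed is the group on C6. In the 4-methoxyphenyl member it is a benzene ring, bound to C6 through one ring carbon, with a methoxy group on the carbon opposite. In the methoxycarbonyl member it is an ester group, bound to C6 through its carbonyl carbon, with a methyl on the ester oxygen. Note the position: C6 is in neither breaking bond, but it sits next to C7, which loses S9, and both of its ring bonds change order.

The products are sulfur dioxide and an open-chain diene that carries the trifluoromethyl group on C8 and the varied group on C6, with C2 and C7 as its methylene ends.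

The kind of energy and the medium stay the same throughout: electronic energy, in the gas phase; at 1.0 kcal/mol or less a gap counts as too close to call; no structure is optimised anew for either level: the geometries are those of B3LYP-D3(BJ)/def2-SVP; for either member a barrier is the height above the reactant at its lowest located minimum.

At B3LYP/def2-SVP the barrier is 21.7 kcal/mol for the 4-methoxyphenyl member and 19.9 kcal/mol for the methoxycarbonyl member; between the two lies a gap of 1.8 kcal/mol, the methoxycarbonyl member being the lower.

The 4-methoxyphenyl member's barrier stands at 20.9 kcal/mol and the methoxycarbonyl member's at 19.7 kcal/mol at B3LYP-D3(BJ)/def2-SVP: the methoxycarbonyl member has the lower barrier, by 1.2 kcal/mol.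

Going from B3LYP/def2-SVP to B3LYP-D3(BJ)/def2-SVP, the barrier of the 4-methoxyphenyl member moves by -0.8 kcal/mol, that of the methoxycarbonyl member by -0.2 kcal/mol; with its sign, as the methoxycarbonyl member's barrier less the 4-methoxyphenyl member's, the gap reads -1.8 kcal/mol and then -1.2 kcal/mol: a move of 0.6 kcal/mol.

For the 397 pairs counted in this class, which 293 reactions make up, a single barrier moves by a median of 0.7 kcal/mol, the gap of a pair by a median of 0.5 kcal/mol, signs left aside; eight of ten gaps stay within 1.1 kcal/mol; of the 246 pairs whose gap is called at B3LYP/def2-SVP, the order at B3LYP-D3(BJ)/def2-SVP is the same in 192, the reverse in none and too close to call in 54; this pair is one of those counted.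

If a further pair of this class is in question, the gap at B3LYP/def2-SVP carries over to B3LYP-D3(BJ)/def2-SVP as it is, within 1.1 kcal/mol in eight cases of ten; a barrier by itself moves by 0.7 kcal/mol in the median, more than a gap (0.5 kcal/mol) but less than twice as far; the 1.1 kcal/mol comes from the spread of the gaps' moves and says nothing of the error of either level.

Here the gap moves by 0.6 kcal/mol, which is within the allowance of 1.1 kcal/mol; and the order stands: the lower barrier is the methoxycarbonyl member's at B3LYP/def2-SVP and at B3LYP-D3(BJ)/def2-SVP.

How often such an estimate holds was counted on some computed cases of the class; for further cases it may hold less often.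

On the same geometries the more reliable ωB97M-V/def2-TZVP gives barriers of 35.3 kcal/mol for the 4-methoxyphenyl member and 33.2 kcal/mol for the methoxycarbonyl member.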